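`C[SiH2:1][CH2:9]/[CH:8]=[CH:2]/c1ccccn1>>C[SiH2:1][C@H:2](c1ccccn1)[CH:8]=[CH2:9]`

`C[SiH2:1][CH2:9]/[CH:8]=[CH:2]/c1ccc(F)cc1>>C[SiH2:1][C@H:2](c1ccc(F)cc1)[CH:8]=[CH2:9]`

The two reactions drawn here belong to one class: read from left to right, each is a 1,3-silyl shift of an allylsilane.

The one change between the two structures lies at C2: the 2-pyridyl member carries there a pyridine ring joined through the carbon next to the ring nitrogen, and the 4-fluorophenyl member carries a benzene ring with a fluorine opposite its point of attachment. All other atoms are drawn alike in the two members. Each reactant is an allylsilane: Si1 bears a methyl group and two hydrogens and is bonded to the methylene carbon C9, C9 is joined to C8, and a double bond links C8 to C2. In both reactions, the Si1-C2 bond forms and the Si1-C9 bond breaks in the same step. C9-C8 rises to a double bond, and C8-C2 drops to a single bond. The ring that differs is thus attached directly to an atom that gains a bond, the silicon-bearing carbon of each product. In each product, C2 carries Si1, one hydrogen, its ring and a vinyl group made up of C8 and the terminal methylene C9, and it is drawn with one defined configuration.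

The geometries come from B3LYP-D3(BJ)/def2-SVP for both levels; the zero of both barriers is the reactant at its lowest located minimum; which barrier is the lower is said only for gaps over 1.0 kcal/mol; the kind of energy and the medium stay the same throughout: electronic energy, in the gas phase.

For the 2-pyridyl member the barrier at M06-2X/def2-TZVP is 41.9 kcal/mol, for the 4-fluorophenyl member it is 45.3 kcal/mol; the gap is 3.4 kcal/mol, and the lower barrier is the 2-pyridyl member's.

The 2-pyridyl member's barrier stands at 43.7 kcal/mol and the 4-fluorophenyl member's at 47.1 kcal/mol at ωB97M-V/def2-TZVP, a gap of 3.4 kcal/mol with the 2-pyridyl member as the lower.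

With the change of level the 2-pyridyl member's barrier moves by +1.8 kcal/mol and the 4-fluorophenyl member's by +1.8 kcal/mol; the gap, the 4-fluorophenyl member's barrier less the 2-pyridyl member's, stays at +3.4 kcal/mol: no move, to the tenth.

Among 245 counted pairs that 186 reactions of the class form, the sizes of the moves have these medians: 1.4 kcal/mol for a barrier, 0.2 kcal/mol for a gap; for eight of ten gaps the move is 0.6 kcal/mol or less; of the 153 pairs whose gap is called at M06-2X/def2-TZVP, the order is kept at ωB97M-V/def2-TZVP by 140, turned round by none and too close to call for 13; the count holds this pair too.

Should a further pair of this class come up, the gap at M06-2X/def2-TZVP carries over to ωB97M-V/def2-TZVP as it is, within 0.6 kcal/mol in eight cases of ten; a single barrier is another matter: its median move, 1.4 kcal/mol, is at least twice the gap's, 0.2 kcal/mol; these numbers leave aside how near either level comes to the truth.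

The gap of this pair moves by 0.0 kcal/mol, which lies within the 0.6 kcal/mol of eight in ten; the 2-pyridyl member has the lower barrier at M06-2X/def2-TZVP and at ωB97M-V/def2-TZVP alike: the order holds.

How often such an estimate holds was counted on some computed cases of the class; for further cases it may hold less often.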